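`CO[c:2]1[cH:6][cH:5]o[cH:3]1.C[CH:7]=[O:1]`

I start with the drawing. The ring is `CO[c:2]1[cH:6][cH:5]o[cH:3]1`, a furan with a methoxy group on C2. C2 has C3 and C6 as its ring neighbours, and each of those carries only hydrogen. The partner is an aldehyde, with C7 as its carbonyl carbon and O1 as its oxygen.

I pair the ends. Two bonds form: C5-C7 and C3-O1. I commit to that pairing. C7-O1 drops to a single bond. C2-C3 and C5-C6 drop to single bonds, and C6-C2 rises to a double bond.

Now the one change. In one member C7 bears a methyl group, in `C[CH:7]=[O:1]`. In the other it bears a methoxycarbonyl group, in `COC(=O)C=O`. The varied group sits directly on an atom that gains a bond.

What would one expect from that alone? The forecaster reasoned that the ester group would pull electron density out of the carbonyl. It expected that group to carry the charge building on O1. The forecaster thought the methyl group would offer nothing of the kind. It concluded that the methoxycarbonyl member should have the lower barrier, and it guessed a size for the gap.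

The level is ωB97M-V/def2-TZVP//B3LYP-D3(BJ)/def2-SVP in the gas phase and the energies are given in electronic energy, unless something else is named; a barrier is counted from the separated molecules. The members are compared by their exo transition states, and the endo ones are left out. The blind forecast that the methoxycarbonyl member would have the lower barrier holds: the barrier in electronic energy above the separated molecules at ωB97M-V/def2-TZVP//B3LYP-D3(BJ)/def2-SVP in the gas phase for the methoxycarbonyl member, 17.1 kcal/mol, is lower than that for the methyl member, 26.3 kcal/mol. As to the size, the blind forecast of 7.0 kcal/mol for the gap by which the methoxycarbonyl member would lie below the other, both barriers taken in electronic energy above the separated molecules at ωB97M-V/def2-TZVP//B3LYP-D3(BJ)/def2-SVP in the gas phase, came out 2.2 kcal/mol too small. From one member to the other, the barrier in electronic energy above the separated molecules at ωB97M-V/def2-TZVP//B3LYP-D3(BJ)/def2-SVP in the gas phase of the methoxycarbonyl member lies 9.2 kcal/mol below that of the methyl member.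

I move to the transition states and read them bond by bond. The bond orders are of Wiberg's kind, in the IAO basis and the charges are IAO charges, at B3LYP-D3(BJ)/def2-SVP. C7 carries the change, and C5-C7 is its new bond. Alongside it I put the charges on the two furan ends. The two members are about the same in the C5-C7 distance, the charge on C5 and the charge on C3, all at the transition state.

Then the other new bond, at the oxygen end of the carbonyl. C3-O1 at the transition state of the methoxycarbonyl member, 1.98 Å, is shorter than that bond at the transition state of the methyl member, 2.03 Å.

I turn to the carbonyl atoms. The charge on C7 at the transition state of the methyl member, 0.13 e, is more positive than that at the transition state of the methoxycarbonyl member, 0.07 e. At the oxygen end, the charge on O1 at the transition state of the methoxycarbonyl member, -0.47 e, is more positive than that at the transition state of the methyl member, -0.50 e.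

Where on the path do the saddle points sit? The transition state is central in both members.

Where does the step end? The ring oxygen now bridges C3 and C5, in `COC1=C[C@H]2O[C@@H]1O[C@@H]2C` and in `COC(=O)[C@H]1O[C@H]2O[C@@H]1C=C2OC`. For this end of the step, the reaction energy in electronic energy between the separate, relaxed molecules of the two sides at ωB97M-V/def2-TZVP//B3LYP-D3(BJ)/def2-SVP in the gas phase for the methyl member, -3.6 kcal/mol, is higher than that for the methoxycarbonyl member, -9.2 kcal/mol.

I take one more reading of the same two saddle points. The barrier in electronic energy above the separated molecules at B3LYP-D3(BJ)/def2-SVP in the gas phase for the methyl member, 24.2 kcal/mol, is higher than that for the methoxycarbonyl member, 15.7 kcal/mol.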